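The forecaster in this case had the structures, the bonds that change, the level, the medium and the question asked, and it received no number of the calculation. The reaction as drawn is `C/[C:5](CC#N)=[S+:1]\[O-:2].COC(=O)[CH:6]=[CH2:9]>>COC(=O)[C@@H:6]1[O:2][S:1][C@:5](C)(CC#N)[CH2:9]1`. As drawn, from left to right, this step is a 1,3-dipolar cycloaddition of a sulfine (a thiocarbonyl oxide) to an alkene. Partner A is `C/[C:5](CC#N)=[S+:1]\[O-:2]`, which bears S1, O2 and C5, and partner B is `[CH2:9]=[CH:6]C(=O)OC`, which bears C6 and C9.

The structures alone already say a good deal. In partner A, C5 carries a methyl group and a cyanomethyl group and is double-bonded to S1, while S1 bears a formal positive charge and O2 a formal negative charge. In partner B, C6 carries the methyl ester group and is double-bonded to C9, the terminal methylene end. The product as drawn is a five-membered ring. Its ring runs from C6 through O2, S1, C5 and C9 back to C6, with S1 and O2 as neighbours. Two bonds form, C5-C9 and O2-C6, and C5-S1 and C9-C6 each drop to a single bond.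

What could be reasoned from this much? The forecaster reasoned that the polarity of the partners would decide how the two new bonds compared. It thought that C5 would be the nucleophilic end of the dipole. It also thought that the ester group would make C9 the electrophilic site. C5-C9 should then have come further at the transition state, and O2-C6 should still be long. The forecaster committed to a distance for each of the two, and it expected the carbon-carbon distance to be the shorter. The forecaster expected an early transition state because both forming bonds would be long, the ring would be far from closed and rehybridization at the carbons would be modest. For the energy, the forecaster argued that the cyanomethyl group would drain some nucleophilicity from C5. It pictured a moderately deactivated dipole meeting an electron-poor alkene from a loosely bound encounter complex, and it inferred a value for the barrier from that picture.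

The geometry of the saddle point is the place to begin. There the reacting atoms form a ring of five atoms, in an endo arrangement, with the ester carbonyl group s-cis to the reacting C9-C6 double bond. The optimised structure has C5-C9 measuring 2.09 Å at the transition state. The forecast of 2.20 Å for C5-C9 is 0.11 Å longer than the calculated value and counts as a hit. Its second forming bond appears as O2-C6 measuring 2.34 Å. The forecast of 2.48 Å for O2-C6 is 0.14 Å longer than the calculated value and counts as a hit. For comparison, the path closes with C5-C9 measuring 1.55 Å at the product end of the path and O2-C6 measuring 1.42 Å.

Lengths are one measure, and electron sharing between the atoms is another. Bond orders are Wiberg bond orders in the IAO basis and charges are IAO charges, at B3LYP-D3(BJ)/def2-SVP. The saddle point carries a C5-C9 bond order of 0.46 at the transition state and an O2-C6 bond order of 0.24. The bonds inherited from the partners stand at a C5-S1 bond order of 1.22, a C9-C6 bond order of 1.46 and an S1-O2 bond order of 1.19. C5-C9 has covered 47% of the way to its product bond order, and O2-C6 has covered 25% of the way to its product bond order. On average the two forming bonds stand at 36% of their change in bond order. The blind forecast that the transition state would be early holds: the saddle point is early. The path runs in one stage.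

The energies remain. Unless something else is named, an energy here is an electronic energy at ωB97M-V/def2-TZVP on geometries from B3LYP-D3(BJ)/def2-SVP in the gas phase, and a barrier is counted from the complex of the two partners. The frontier orbitals of the two molecules come first, each with its own stated level. Partner A has the HOMO of partner A at -7.1 eV at B3LYP-D3(BJ)/def2-SVP and the LUMO of partner A at -2.4 eV at B3LYP-D3(BJ)/def2-SVP. Partner B has the HOMO of partner B at -7.6 eV at B3LYP-D3(BJ)/def2-SVP and the LUMO of partner B at -1.4 eV at B3LYP-D3(BJ)/def2-SVP. The gap from the HOMO of partner A to the LUMO of partner B at B3LYP-D3(BJ)/def2-SVP, 5.7 eV, is larger than the gap from the HOMO of partner B to the LUMO of partner A at B3LYP-D3(BJ)/def2-SVP, 5.2 eV.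

What does it cost to bring the two molecules into the shapes they have at the saddle point? The first cost is 21.0 kcal/mol of electronic energy to distort partner A into its transition-state shape at B3LYP-D3(BJ)/def2-SVP in the gas phase. The second is 8.4 kcal/mol of electronic energy to distort partner B into its transition-state shape at B3LYP-D3(BJ)/def2-SVP in the gas phase. Against these stands an electronic interaction energy of -21.6 kcal/mol between the two distorted partners at the transition state at B3LYP-D3(BJ)/def2-SVP in the gas phase. The 21.0 kcal/mol of electronic energy to distort partner A, the 8.4 kcal/mol of electronic energy to distort partner B and the electronic interaction energy of -21.6 kcal/mol between them add up to the barrier of 7.8 kcal/mol in electronic energy above the separated molecules at B3LYP-D3(BJ)/def2-SVP in the gas phase.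

The step as a whole comes out with a -26.0 kcal/mol reaction energy in electronic energy between the minima at the two ends of the path at ωB97M-V/def2-TZVP//B3LYP-D3(BJ)/def2-SVP in the gas phase. How high is the saddle point on the path itself? The calculation arrives at a barrier of 25.3 kcal/mol in electronic energy above the complex of the two partners at ωB97M-V/def2-TZVP//B3LYP-D3(BJ)/def2-SVP in the gas phase. The blind forecast of 19.0 kcal/mol for the barrier in electronic energy above the complex of the two partners at ωB97M-V/def2-TZVP//B3LYP-D3(BJ)/def2-SVP in the gas phase lies 6.3 kcal/mol under the calculated value.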